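`C[C:5]#[N+:8][O-:7].CC(=O)/[CH:9]=[CH:2]/N(C)C`

Five atoms carry all the change: C5, N8 and O7 of `C[C:5]#[N+:8][O-:7]`, and C9 and C2 of `CC(=O)/[CH:9]=[CH:2]/N(C)C`. At the saddle point these reacting atoms form a ring of five, with the acetyl carbonyl group turned s-trans to the C9-C2 double bond.

What can be read off the drawn structures? C5 bears a methyl group and is triply bonded to N8, which has a formal positive charge; O7 has the negative one. In the other molecule C9 stands next to the acetyl group and C2 bears the dimethylamino group. The product is `CC(=O)[C@@H:9]1[C:5](C)=[N:8][O:7][C@H:2]1N(C)C`. Two bonds form: C5-C9 forms, and O7-C2 forms. C9-C2 drops to a single bond. Between C5 and N8 a double bond is drawn in the product where a triple bond stood.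

That is the step. The sceptic's trouble starts with its height. A barrier is always a barrier at some level, so what has to be known before any number is quoted? The convention has to be known: barriers are counted from the separated molecules; unless something else is named they are given in electronic energy, in the gas phase, at B3LYP-D3(BJ)/def2-SVP. The saddle point and the minima on both sides were optimised at that level, and every other level enters as a single-point energy on those structures.

How much does the barrier of this step depend on the level named beside it? Which way does each change of level go, and by how much? Three changes can be asked about, each starting from the geometry's own level.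

Take the level with the same functional name to begin with: in electronic energy in the gas phase, the change from B3LYP-D3(BJ)/def2-SVP to B3LYP/6-31G(d)//B3LYP-D3(BJ)/def2-SVP raises the barrier, counted from the separated molecules, by 7.7 kcal/mol (this shift includes the effect of dropping the dispersion correction).

Next comes the level that keeps the basis set of the optimisation: in electronic energy in the gas phase, the change from B3LYP-D3(BJ)/def2-SVP to PBE0-D3(BJ)/def2-SVP//B3LYP-D3(BJ)/def2-SVP moves the barrier, counted from the separated molecules, by 0.9 kcal/mol, which counts as about the same.

The remaining level differs in both parts of its name: in electronic energy in the gas phase, the change from B3LYP-D3(BJ)/def2-SVP to ωB97X-D/def2-TZVP//B3LYP-D3(BJ)/def2-SVP raises the barrier, counted from the separated molecules, by 6.4 kcal/mol.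

Shifts alone leave the heights themselves unsaid. What does a reader find who meets this saddle point quoted at one level only? In the same order of levels, with the saddle point and the minima on both sides kept as optimised at B3LYP-D3(BJ)/def2-SVP, the barrier in electronic energy above the separated molecules in the gas phase comes to 5.1 kcal/mol at B3LYP-D3(BJ)/def2-SVP, 12.8 kcal/mol at B3LYP/6-31G(d), 6.0 kcal/mol at PBE0-D3(BJ)/def2-SVP and 11.4 kcal/mol at ωB97X-D/def2-TZVP.

One question is still open: what does the ring closure return, once both new bonds are made? At the geometry's own level the calculation finds a reaction energy of -31.9 kcal/mol in electronic energy between the separate, relaxed molecules of the two sides at B3LYP-D3(BJ)/def2-SVP in the gas phase. The single point with the same functional name yields a reaction energy of -27.6 kcal/mol in electronic energy between the separate, relaxed molecules of the two sides at B3LYP/6-31G(d)//B3LYP-D3(BJ)/def2-SVP in the gas phase. For the level that keeps the basis set, the result is a reaction energy of -37.7 kcal/mol in electronic energy between the separate, relaxed molecules of the two sides at PBE0-D3(BJ)/def2-SVP//B3LYP-D3(BJ)/def2-SVP in the gas phase. The list closes with a reaction energy of -35.4 kcal/mol in electronic energy between the separate, relaxed molecules of the two sides at ωB97X-D/def2-TZVP//B3LYP-D3(BJ)/def2-SVP in the gas phase.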